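I start with the ring. `CC[C:1]1=[C:5](C)[O:3][C:7](=[O:6])[C:9]1=[O:8]` is a five-membered ring of C1, C5, O3, C7 and C9. C1 carries the ethyl group and C5 the methyl group, and a carbon-carbon double bond joins those two atoms. O3 is the ring oxygen, bonded to C5 and to C7. C7 and C9 are neighbouring carbonyl carbons, with O6 on C7 and O8 on C9.

Now I write the whole step down: `CC[C:1]1=[C:5](C)[O:3][C:7](=[O:6])[C:9]1=[O:8]>>CC[C:1]([C:5](C)=[O:3])=[C:9]=[O:8].[C-:7]#[O+:6]`.

As drawn, from left to right, this step is a loss of carbon monoxide from a furan-2,3-dione to an alpha-oxoketene.

I go through the bonds. Two bonds break, O3-C7 and C7-C9, and both belong to C7. So C7 leaves the ring with O6 as carbon monoxide. O3-C5 rises to a double bond. C1-C5 drops to a single bond. C9-C1 rises to a double bond. C7-O6 rises to a triple bond. C5 now holds the ketone oxygen and the methyl group, and C1 holds the ethyl group and the ketene carbon C9.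

That settles the structures. What is open is the energy. How high is the saddle point for this loss? How far does that number differ from level to level? And where do the products lie?

I fix the geometries next. The saddle point and the minima on both sides were optimised at B3LYP-D3(BJ)/def2-SVP. Every other level here is a single point on those geometries. What follows is electronic energy at B3LYP-D3(BJ)/def2-SVP in the gas phase wherever nothing else is named, with each barrier counted from the reactant at its lowest located minimum.

I take the two single-point levels in turn. In the calculation, the first comes out with a 31.2 kcal/mol barrier in electronic energy above the reactant at its lowest located minimum at M06-2X/6-311+G(d,p)//B3LYP-D3(BJ)/def2-SVP in the gas phase. The second has a 31.7 kcal/mol barrier in electronic energy above the reactant at its lowest located minimum at ωB97M-V/def2-TZVP//B3LYP-D3(BJ)/def2-SVP in the gas phase. The geometry's own level has a 32.1 kcal/mol barrier in electronic energy above the reactant at its lowest located minimum at B3LYP-D3(BJ)/def2-SVP in the gas phase.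

Now the products, `CCC(=C=O)C(C)=O` and `[C-]#[O+]`, set against the ring. I note a reaction energy in electronic energy between the separate, relaxed molecules of the two sides at M06-2X/6-311+G(d,p)//B3LYP-D3(BJ)/def2-SVP in the gas phase that comes to 14.8 kcal/mol. Next I note a reaction energy in electronic energy between the separate, relaxed molecules of the two sides at ωB97M-V/def2-TZVP//B3LYP-D3(BJ)/def2-SVP in the gas phase that comes to 16.1 kcal/mol. For the geometry's own level I note a reaction energy in electronic energy between the separate, relaxed molecules of the two sides at B3LYP-D3(BJ)/def2-SVP in the gas phase that comes to 22.9 kcal/mol.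

I return to the barrier. How far does each single-point level stand from the geometry's own number?

Set against B3LYP-D3(BJ)/def2-SVP, M06-2X/6-311+G(d,p)//B3LYP-D3(BJ)/def2-SVP moves the barrier, counted from the reactant at its lowest located minimum, by 0.9 kcal/mol, which counts as about the same, both in electronic energy in the gas phase. Set against B3LYP-D3(BJ)/def2-SVP, ωB97M-V/def2-TZVP//B3LYP-D3(BJ)/def2-SVP moves the barrier, counted from the reactant at its lowest located minimum, by 0.4 kcal/mol, which counts as about the same, both in electronic energy in the gas phase.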